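Student: What does a chain of two computed steps from an imine and dimethyl ether look like, which bonds change in each step, and how high are the barriers?

Tutor: Let us begin with what is drawn, before anything changes. The first side holds two molecules. One is the imine `C=NC`, with labels `C[N:9]=[CH2:3]`. Its nitrogen N9 bears one methyl group and is drawn with a double bond to the methylene carbon C3. The other is dimethyl ether, `COC`, with labels `[O:2]([CH3:4])[CH3:6]`. Its oxygen O2 holds two methyl carbons, C4 and C6, each by a single bond. As drawn, there is no bond between the two molecules and no formal charge on any atom.

Labels run through the whole chain; which of several like atoms carries a label into the next step is our convention and no finding. From the first structure to the last, by the labels: C4-N9, O2-C3 and C6-N9 are there at the end and were not at the start; C4-O2, C6-O2 and C3-N9 were there at the start and are not at the end.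

That leaves the questions we want answered. What molecule stands in between? How far has each bond come at each saddle point? How high is each barrier? For each step, keep three still pictures in mind: the reactant side, the saddle point and the product side.

Now the first step. In step 1 C4-N9 and O2-C3 form and C4-O2 breaks. Read that off the drawings. The methyl carbon C4 is bonded to O2 in the reactant and to N9 in the product. O2, which has given up C4, is bonded to C3 in the product. The bond C3-N9, drawn double in the imine, drops to a single bond. Two molecules have become one, `COCN(C)C`, with labels `C[N:9]([CH2:3][O:2][CH3:6])[CH3:4]`. In it N9 bears two methyl groups and the methylene carbon C3. C3 in turn is bonded to O2, and O2 holds the methyl carbon C6. Every bond in this product is drawn single.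

At the saddle point the reacting atoms C4, N9, C3 and O2 form a ring of four atoms. How long are the changing bonds there? The optimised geometry has 2.31 Å for C4-N9 and 1.58 Å for O2-C3 and 1.97 Å for C4-O2 at the saddle point of step 1. Distances are one measure, and there is another. A word on terms: by bond order is meant the Wiberg bond order in the IAO basis, by charge the IAO charge, at B3LYP-D3(BJ)/def2-SVP on the data set's geometries. On that measure the methyl carbon is held on two sides, by C4-N9 with a bond order of 0.43 at the saddle point of step 1 and C4-O2 with a bond order of 0.44. The new carbon-oxygen bond appears as O2-C3 with a bond order of 0.69, and the bond drawn double in the imine as C3-N9 with a bond order of 1.28.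

How high does this ring of four atoms lie?

At B3LYP-D3/TZVP in the gas phase, all energies are electronic energies, without zero-point or thermal corrections; a barrier counts from the side before its step, each molecule optimised on its own. Energies: the RGD1 data set's own, at B3LYP-D3/TZVP; bond orders and charges: ours, at B3LYP-D3(BJ)/def2-SVP on its geometries; the set tied each saddle point to its reaction by a trained classifier and reports no path followed from any of them at a DFT level.

The calculation finds a barrier of 71.3 kcal/mol for step 1. Beside it stands a reaction energy of -18.2 kcal/mol for step 1. The way back meets a reverse barrier of 89.5 kcal/mol for step 1.

Now the second step, which has the one molecule `[CH3:6][O:2][CH2:3][N:9](C)[CH3:4]` as its reactant. In step 2 C6-N9 forms and C6-O2 and C3-N9 break. By its label, C6 is the methyl carbon on O2. In the reactant it is bonded to O2, in the product to N9. C3 is bonded to N9 in the reactant, and in the product it is not. The bond C3-O2 rises to a double bond. One molecule has become two. The first is `C=O`, with labels `[O:2]=[CH2:3]`, in which C3 has only O2 and its two hydrogens. The second is `CN(C)C`, with labels `C[N:9]([CH3:4])[CH3:6]`, in which N9 bears three methyl groups.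

Here too the reacting atoms form a ring of four atoms at the saddle point: C6, N9, C3 and O2. What are the distances this time? The optimised geometry shows 2.09 Å for C6-N9 and 2.11 Å for C6-O2 and 1.49 Å for C3-N9 at the saddle point of step 2. The methyl carbon's two bonds come out as C6-N9 with a bond order of 0.44 and C6-O2 with a bond order of 0.44. The other two bonds of the ring are C3-N9 with a bond order of 0.90 and C3-O2 with a bond order of 1.14.

For the energy, the data set has a barrier of 65.6 kcal/mol for step 2. With it comes a reaction energy of 11.8 kcal/mol for step 2. For the way back there is a reverse barrier of 53.8 kcal/mol for step 2.

The last side is reached, and the energies of the chain as a whole can be laid out.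

Each step is an entry of its own in the data set; we have joined them: one entry's product is the next entry's reactant, and its energies in the two entries agree within 0.05 kcal/mol. Whether a molecule would take this road, the numbers do not say.

On the top of the chain: no point of this chain lies higher than the saddle point of step 1, 71.3 kcal/mol above the starting molecules. On the last side: the end of this chain lies 6.4 kcal/mol below the starting molecules. For the second saddle point: the product of step 1 lies 18.2 kcal/mol below the starting molecules; step 2's barrier is 65.6 kcal/mol; so its saddle point lies 47.4 kcal/mol above the starting molecules. On the two barriers side by side: the largest barrier, 71.3 kcal/mol, is step 1's, and no rise to a later saddle point is larger: judged by electronic energy, step 1 is the slowest step of this chain.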